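What barrier, what lengths of the two forming bonds and what position of the transition state belong to the step `CCC[C:1]([CH:4]=[CH2:3])=[CH2:9].NC(=O)[CH:2]=[CH2:5]>>CCC[C:1]1=[CH:4][CH2:3][CH2:5][C@H:2](C(N)=O)[CH2:9]1`?

The forecaster could see the two structures, the bonds that change, the level and the medium; it saw no number of the calculation. As drawn, from left to right, this step is a Diels-Alder reaction. Partner A is `[CH2:3]=[CH:4][C:1](=[CH2:9])CCC`, which bears C1, C3, C4 and C9, and partner B is `[CH2:5]=[CH:2]C(N)=O`, which bears C2 and C5. Partner A is a chain of four carbons in the sequence C3, C4, C1, C9, with its double bonds at C3-C4 and C1-C9, and the propyl chain stands on C1. Partner B has its double bond at C5-C2, and the carbamoyl group stands on C2. Two bonds form, C3-C5 and C9-C2, and a ring of six atoms closes in the product. C4-C1 rises to a double bond, and each of C3-C4, C1-C9 and C5-C2 drops to a single bond.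

The forecaster reasoned that the propyl group on C1 would be a weak electron donor. It argued that the orbital coefficient should be raised most at the terminus C9 next to C1. The forecaster reasoned that the amide carbonyl of partner B would withdraw electron density from C2. It expected the unsubstituted C5 to carry the larger coefficient as a result. It concluded, mistakenly, that the best overlap would pair C9 with C2 and C3 with C5; the best overlap in fact pairs the two larger coefficients, on C9 and C5. The forecaster inferred that the mismatch in size would make the saddle point asynchronous. It expected C9-C2 to be the shorter of the two forming bonds there and C3-C5 the longer. It guessed a separate length for each bond. The forecaster judged that a single amide group and an alkyl chain would activate the step only moderately. It guessed a value for the electronic barrier above the separated molecules from that judgement. It expected the saddle point to lie early on the path.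

The answer from the calculation starts with the course of the reaction and its geometry. The path runs in one stage. The optimised saddle point has a C3-C5 distance of 2.12 Å at the transition state. The forecast of 2.38 Å for C3-C5 was 0.26 Å too long. The second forming bond in that structure comes with a C9-C2 distance of 2.39 Å. The forecast of 2.22 Å for C9-C2 was 0.17 Å too short. The path ends with a C3-C5 distance of 1.54 Å at the product end of the path and a C9-C2 distance of 1.56 Å.

The position of the saddle point on the path is a question of bond orders. The charges are IAO charges and the bond orders are of Wiberg's kind, in the IAO basis, at B3LYP-D3(BJ)/def2-SVP. The two forming bonds stand at a bond order of 0.42 for C3-C5 at the transition state and a bond order of 0.28 for C9-C2. Within partner A, the same structure shows a bond order of 1.33 for C4-C1, a bond order of 1.49 for C3-C4 and a bond order of 1.53 for C1-C9. Partner B contributes a bond order of 1.48 for C5-C2. Measured against the two ends of the path, C3-C5 has made 42% of its change in bond order, and C9-C2 has made 29% of its change in bond order. On average the two forming bonds stand at 36% of their change in bond order. The blind forecast that the transition state would be early holds: the saddle point is early.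

Between the two molecules, partner A has given up 0.09 e of charge at the transition state, and partner B has taken up 0.09 e of charge at the transition state.

Energies come next. Unless something else is named, barriers are counted from the separated molecules and given in electronic energy, in the gas phase, at ωB97M-V/def2-TZVP//B3LYP-D3(BJ)/def2-SVP. The whole step comes with a reaction energy that comes to -47.9 kcal/mol between the separate, relaxed molecules of the two sides, in electronic energy at ωB97M-V/def2-TZVP//B3LYP-D3(BJ)/def2-SVP in the gas phase. The cost of deforming each partner and the interaction between them can be set out for the saddle point. The 18.6 kcal/mol of electronic energy to distort partner A, the 9.0 kcal/mol of electronic energy to distort partner B and the electronic interaction energy of -17.9 kcal/mol between them add up to the barrier of 9.7 kcal/mol in electronic energy above the separated molecules at B3LYP-D3(BJ)/def2-SVP in the gas phase.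

The last question is the height of the barrier across the functionals. With the saddle point and the minima on both sides kept as optimised at B3LYP-D3(BJ)/def2-SVP, the barrier in electronic energy above the separated molecules in the gas phase comes to 9.7 kcal/mol at B3LYP-D3(BJ)/def2-SVP, 9.7 kcal/mol at B3LYP-D3(BJ)/6-31G(d), 11.0 kcal/mol at PBE0-D3(BJ)/def2-TZVP, 17.9 kcal/mol at ωB97X-D/def2-TZVP and 16.6 kcal/mol at ωB97M-V/def2-TZVP. The blind forecast of 21.0 kcal/mol for the barrier in electronic energy above the separated molecules at ωB97M-V/def2-TZVP//B3LYP-D3(BJ)/def2-SVP in the gas phase was 4.4 kcal/mol too high.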